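`Cl[C:5]#[N+:9][O-:6].O=C(c1ccco1)[CH:2]=[CH2:3]>>O=C(c1ccco1)[C@@H:2]1[O:6][N:9]=[C:5](Cl)[CH2:3]1`

`[CH:5]#[N+:9][O-:6].O=C(c1ccco1)[CH:2]=[CH2:3]>>O=C(c1ccco1)[C@H:2]1[O:6][N:9]=[CH:5][CH2:3]1`

Taken from left to right as drawn, the one reaction is a 1,3-dipolar cycloaddition of a nitrile oxide to an alkene and so is the other.

Apart from the products' opposite handedness at C2, which is arbitrary as each reaction gives both enantiomers, one change separates the two drawings: C5 carries a chlorine atom in the chloro member and a hydrogen atom in the hydrogen member. The rest of the account covers both. On the left-hand side stand two molecules. One is the nitrile oxide, a chain of C5, N9 and O6, with C5 triply bonded to N9, a plus charge on N9 and a minus charge on O6. The other is the alkene, with C2 doubly bonded to the terminal carbon C3; C2 also carries a carbonyl group whose carbon is attached to a furan ring. On the right-hand side stands one molecule, with a new five-membered ring running C2, O6, N9, C5, C3 and back to C2, and with no formal charges. Two bonds are new there: C5-C3 and O6-C2. No bond is gone entirely. C3-C2 drops to a single bond, and C5-N9, triple on the left, is a double bond on the right. The changed group sits directly on C5, an atom whose bonds change, on both sides: on the left at the end of the chain, on the right on a ring carbon bonded to N9 and C3.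

Lower means more negative or less positive, and a lower member is named only where the two differ by more than 1.0 kcal/mol; either member's reaction energy is a difference between the separate, relaxed molecules of the two sides: right-hand side less left-hand side; the same structures, those optimised at B3LYP-D3(BJ)/def2-SVP, are used at both levels; only the level changes; the reaction energies stay electronic and in the gas phase.

Taken at M06-2X/def2-TZVP, the reaction energy is -54.8 kcal/mol in the chloro member's case and -44.4 kcal/mol in the hydrogen member's: a difference of 10.4 kcal/mol, and the chloro member lies lower.

At ωB97M-V/def2-TZVP, -58.9 kcal/mol is computed as the reaction energy of the chloro member, -47.3 kcal/mol as that of the hydrogen member: the chloro member is lower in reaction energy by 11.6 kcal/mol.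

Subtracting the chloro member's reaction energy from the hydrogen member's gives the energy of a formal exchange: the hydrogen member's reaction forwards, the chloro member's backwards.

The step from M06-2X/def2-TZVP to ωB97M-V/def2-TZVP changes the reaction energy of the chloro member by -4.1 kcal/mol and that of the hydrogen member by -2.9 kcal/mol; that takes the difference from +10.4 kcal/mol to +11.6 kcal/mol: a change of 1.2 kcal/mol.

The count for this class covers 865 pairs built from 961 reactions: 0.3 kcal/mol is the median size of a difference's change, 4.3 kcal/mol that of a reaction energy's shift; in eight pairs out of ten the change is 0.7 kcal/mol or less; of 595 pairs with a lower member at M06-2X/def2-TZVP, that member is still the lower at ωB97M-V/def2-TZVP in 561, the other one in none, and the call is too close in 34; this pair was itself counted.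

Looking ahead to the next pair of this class, carry the difference at M06-2X/def2-TZVP over unchanged; eight times out of ten the difference at ωB97M-V/def2-TZVP lies within 0.7 kcal/mol of that; of the 595 ranked pairs the ranking survives in 561; for a single reaction energy the median shift is 4.3 kcal/mol, two times the difference's 0.3 kcal/mol or more; the counts compare one setting with the other and give no verdict on either level.

This pair's own difference changes by 1.2 kcal/mol between the two settings, outside the rule's 0.7 kcal/mol; at M06-2X/def2-TZVP as at ωB97M-V/def2-TZVP, the lower reaction energy belongs to the chloro member.

How often such an estimate holds was counted on some computed cases of the class; for further cases it may hold less often.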